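`O=[S:5]1(=O)[CH2:8][C:7](c2ccccc2Cl)=[C:6](C(F)(F)F)[CH2:9]1`

Sulfur S5 carries two oxygens and stands in a five-membered ring between two methylene carbons, C8 and C9. Next to C8 comes C7, which bears a phenyl ring with a chlorine on the carbon beside the point of attachment. Next to C9 comes C6, which bears the trifluoromethyl group. C6 and C7 are joined by the one double bond of the ring as drawn. The two substituted carbons thus lie opposite the sulfur, and each of them is linked to it through one methylene carbon.

The step as drawn is `O=[S:5]1(=O)[CH2:8][C:7](c2ccccc2Cl)=[C:6](C(F)(F)F)[CH2:9]1>>O=[S:5]=O.FC(F)(F)[C:6]([C:7](c1ccccc1Cl)=[CH2:8])=[CH2:9]`

What has to change between the two sides? C8-S5 breaks and C9-S5 breaks, which frees S5 with its two oxygens as a small molecule of its own. C8-C7 rises to a double bond, C6-C9 rises to a double bond, and C7-C6 drops to a single bond. The chlorinated phenyl ring and the trifluoromethyl group stay on the carbons that held them.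

As drawn, from left to right, this step is a cheletropic loss of sulfur dioxide from a 3-sulfolene to a diene.

Where does the geometry come from? The saddle point and the minima on both sides were optimised at B3LYP-D3(BJ)/def2-SVP, and each other level here is a single point on those geometries.

How high is the barrier at the level of the geometry itself? Energies are given in electronic energy at B3LYP-D3(BJ)/def2-SVP in the gas phase, unless something else is named, and a barrier is counted from the reactant at its lowest located minimum. For this saddle point the calculation finds a barrier of 20.5 kcal/mol in electronic energy above the reactant at its lowest located minimum at B3LYP-D3(BJ)/def2-SVP in the gas phase.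

What do the single points make of the same saddle point? The first of them gives a barrier of 21.2 kcal/mol in electronic energy above the reactant at its lowest located minimum at B3LYP/def2-SVP//B3LYP-D3(BJ)/def2-SVP in the gas phase. The second brings another functional and another basis set, and with these the saddle point comes out at a barrier of 28.5 kcal/mol in electronic energy above the reactant at its lowest located minimum at M06-2X/6-311+G(d,p)//B3LYP-D3(BJ)/def2-SVP in the gas phase.

What of the two sides of the step, each molecule relaxed on its own? The level of the geometry has a reaction energy of 8.4 kcal/mol in electronic energy between the separate, relaxed molecules of the two sides at B3LYP-D3(BJ)/def2-SVP in the gas phase. The first single point has a reaction energy of 2.0 kcal/mol in electronic energy between the separate, relaxed molecules of the two sides at B3LYP/def2-SVP//B3LYP-D3(BJ)/def2-SVP in the gas phase. The second has a reaction energy of 12.0 kcal/mol in electronic energy between the separate, relaxed molecules of the two sides at M06-2X/6-311+G(d,p)//B3LYP-D3(BJ)/def2-SVP in the gas phase.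

How far does each single point lie from the barrier at the level of the geometry? Taking the levels in the same order, going from B3LYP-D3(BJ)/def2-SVP to B3LYP/def2-SVP//B3LYP-D3(BJ)/def2-SVP, in electronic energy in the gas phase, moves the barrier, counted from the reactant at its lowest located minimum, by 0.7 kcal/mol, which counts as about the same. For the remaining level, going from B3LYP-D3(BJ)/def2-SVP to M06-2X/6-311+G(d,p)//B3LYP-D3(BJ)/def2-SVP, in electronic energy in the gas phase, raises the barrier, counted from the reactant at its lowest located minimum, by 8.1 kcal/mol.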